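`O=c1o[cH:6][cH:3][cH:8][c:2]1Cl.Br[C:5]#[CH:7]>>O=C1O[C@H:6]2[CH:3]=[CH:8][C@:2]1(Cl)[C:5](Br)=[CH:7]2`

`O=c1o[cH:6][cH:3][cH:8][c:2]1Cl.[CH:5]#[CH:7]>>O=C1O[C@@H:6]2[CH:3]=[CH:8][C@@:2]1(Cl)[CH:5]=[CH:7]2`

One class holds both reactions shown: taken from left to right as drawn, either one is a Diels-Alder reaction of a 2-pyrone with an alkyne.

In the bromo member and the hydrogen member alike, the left-hand side holds the same pyrone, a six-membered ring of the ring oxygen, the carbonyl carbon, C2, C8, C3 and C6, with chlorine on C2, beside the carbonyl carbon. Its partner on that side is an alkyne, C5 triply bonded to C7. The right-hand side of each reaction is one bicyclic lactone, in which C2 and C6 are the bridgeheads, joined by three bridges of two atoms each: C8 and C3, C5 and C7, and the carbonyl carbon with the ring oxygen. The right-hand side has two bonds that the left-hand side lacks: C2-C5 and C6-C7 form. As drawn, no bond between two atoms is gone. C3-C6 and C2-C8 drop to a single bond, C8-C3 rises to a double bond, and the triple bond C5-C7 is a double bond on the right-hand side. The one group changed is the substituent on C5: bromine in the bromo member, hydrogen in the hydrogen member. It sits on an atom whose bonds change: on the left on an alkyne carbon, on the right on the alkene carbon that carries the new bond C2-C5, next to C2 and its chlorine.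

Right-hand side less left-hand side, taken between the separate, relaxed molecules of the two sides: that is either member's reaction energy; in the solvent model no structure is relaxed again: reactants and products stand as optimised in the gas phase; neither the kind of energy nor the level changes: each number is an electronic reaction energy at B3LYP-D3(BJ)/def2-SVP; lower means further towards the negative; at 1.0 kcal/mol or less apart, two reaction energies are too close to call.

The bromo member has a reaction energy of -39.6 kcal/mol in the gas phase, the hydrogen member one of -36.8 kcal/mol; the difference comes to 2.8 kcal/mol, and the lower value belongs to the bromo member.

The reaction energies in a conductor-like polarizable continuum model of acetonitrile are -38.2 kcal/mol (the bromo member) and -34.6 kcal/mol (the hydrogen member); the difference comes to 3.6 kcal/mol, and the lower value belongs to the bromo member.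

Run the hydrogen member's reaction forwards and the bromo member's backwards, on paper: the energy of that exchange is the hydrogen member's reaction energy less the bromo member's.

The step from the gas phase to the conductor-like model of acetonitrile changes the reaction energy of the bromo member by +1.4 kcal/mol and that of the hydrogen member by +2.2 kcal/mol; the difference reads +2.8 kcal/mol in the gas phase and +3.6 kcal/mol in the conductor-like model of acetonitrile and so changes by 0.8 kcal/mol.

In this class, where 533 pairs of 315 reactions are counted, one reaction energy shifts by 2.0 kcal/mol and a pair's difference by 0.5 kcal/mol (median sizes); in eight pairs out of ten the difference changes by 0.9 kcal/mol at most; 414 pairs can be ranked in the gas phase, and in the conductor-like model of acetonitrile the ranking is unchanged in 383, reversed in none and lost, as too close, in 31; this pair was itself counted.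

If the pair is a new one of this class, the difference in the gas phase is kept as the estimate in the conductor-like model of acetonitrile, with 0.9 kcal/mol either way covering eight cases out of ten; the lower member stays the lower in 383 of 414 pairs that can be ranked; one reaction energy alone shifts by 2.0 kcal/mol in the median, at least double the 0.5 kcal/mol of a difference; whether the continuum model is right in itself, these counts do not say.

For this pair the rule is off by 0.8 kcal/mol, a miss within the 0.9 kcal/mol that covers eight pairs in ten; the ranking is the same both times: the bromo member lies lower in the gas phase and in the conductor-like model of acetonitrile.

How often such an estimate holds was counted on some computed cases of the class; for further cases it may hold less often.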